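`C=[C:2]1[CH2:6][CH:3]1C(N)(N)N`

Three carbons make up the ring of the reactant. C2 carries the exocyclic methylene group through a double bond. C6 is the ring methylene carbon, and one of its two hydrogens is H6. C3 holds one hydrogen and a substituent: a carbon that bears three amino groups. C2 and C6 carry no amino groups of their own, and the triamino carbon stands next to C3 alone among the ring atoms.

The reaction as drawn is `C=[C:2]1[CH2:6][CH:3]1C(N)(N)N>>C=[CH:2]/[CH:6]=[CH:3]/C(N)(N)N`.

Reading across the arrow settles which bonds must change. H6 leaves C6 and ends on C2: C2-H6 forms and C6-H6 breaks. The ring bond C3-C2 breaks, and the ring is open on the right-hand side of the arrow. C3-C6 rises to a double bond. One bond forms and two break, C6 keeps its other hydrogen, and the exocyclic double bond at C2 stands on both sides of the arrow. The open chain is a diene, with the triamino carbon still on C3.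

The drawing leaves several things open. How many stages does the path have? Where does the transition state lie in the stretch in which the bonds change? How high is the barrier? And do the bonds change together or one after the other?

What follows is electronic energy at B3LYP-D3(BJ)/def2-SVP in the gas phase wherever nothing else is named, with each barrier counted from the minimum at the reactant end of the path. Likewise, bond orders are Wiberg bond orders in the IAO basis.

The number of stages comes straight from the calculation: the path has a single stage.

On the climb, the atoms to look at are H6, with its distances to C2 and to C6, and the two ends of the ring bond C3-C2. At 25% of the stretch of the path in which the bonds change the electronic energy at B3LYP-D3(BJ)/def2-SVP in the gas phase is 75.8 kcal/mol above the minimum at the reactant end of the path, with C2-H6 at 1.21 Å (bond order 0.51), C6-H6 at 1.44 Å (0.32), C3-C2 at 1.51 Å (0.91).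

Where, then, is the saddle point? The transition state lies at 29% of the stretch of the path in which the bonds change, and judged by how far the bond changes have come, the transition state is central.

How high does the path go there? The calculation gives a barrier in electronic energy above the minimum at the reactant end of the path at B3LYP-D3(BJ)/def2-SVP in the gas phase that comes to 76.3 kcal/mol, alongside a barrier in electronic energy above the minimum at the reactant end of the path at ωB97M-V/def2-TZVP//B3LYP-D3(BJ)/def2-SVP in the gas phase that comes to 78.9 kcal/mol.

At the saddle point itself, how does the ring bond stand against the two bonds to H6? C2-H6 is further along than C3-C2 at the transition state, and at the transition state, C3-C2 is less advanced than C6-H6.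

Do the bonds change together or one after the other? The comparison runs over the whole stretch, with the ring bond C3-C2 set against each of the two bonds to H6. Along the path C3-C2 lags behind C2-H6, and along the path C6-H6 changes before C3-C2. The three positions on the stretch can be set side by side: C2-H6 is half changed at 24% of the stretch of the path in which the bonds change, C6-H6 is half changed at 21% of that stretch, and C3-C2 is half changed at 69% of that stretch.

Beyond the saddle point, the eye goes back to the ring bond C3-C2 and to the distance between H6 and C6. At 74% of the stretch of the path in which the bonds change the electronic energy at B3LYP-D3(BJ)/def2-SVP in the gas phase is 60.0 kcal/mol above the minimum at the reactant end of the path, with C2-H6 at 1.10 Å (bond order 0.90), C6-H6 at 2.07 Å (0.01), C3-C2 at 1.82 Å (0.44).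

The point at 74% of that stretch is not the path's end: its energy stands 76.0 kcal/mol above the minimum at the product end of the path. The step has a reaction energy in electronic energy between the minima at the two ends of the path at B3LYP-D3(BJ)/def2-SVP in the gas phase that comes to -16.0 kcal/mol.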